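`C1CC1[C@@H:4]([O:8][CH:3]=[CH2:7])[CH:6]=[CH2:1]>>C1CC1/[CH:4]=[CH:6]/[CH2:1][CH2:7][CH:3]=[O:8]`

`C[Si](C)(C)O[C@H:4]([O:8][CH:3]=[CH2:7])[CH:6]=[CH2:1]>>C[Si](C)(C)O/[CH:4]=[CH:6]/[CH2:1][CH2:7][CH:3]=[O:8]`

The pair shown is made of two reactions of a single class: from left to right as drawn, a Claisen-type [3,3]-sigmatropic rearrangement of an allyl vinyl or allyl aryl ether, sulfide or amine each time.

Both reactions change bonds among the same six atoms: C1, C3, C4, C6, C7 and O8. On the left-hand side of each stands an ether: O8 links C4 to a vinyl group made of C3 and C7, and C4 also carries a second vinyl group, made of C6 and C1. On the right-hand side of each stands an open-chain aldehyde: C3 is the aldehyde carbon, O8 its oxygen, and the chain passes through C7 and C1 to C6 and C4, which share a trans double bond. The C7-C1 bond forms, joining the two vinyl ends, and the O8-C4 bond breaks. C3-O8 and C4-C6 each rise to a double bond, while C7-C3 and C6-C1 each drop to a single bond.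

The one group that changes sits directly on C4, an atom whose bonds change, on both sides. In the cyclopropyl member it is a three-membered carbon ring, joined to C4 through one ring carbon. In the trimethylsiloxy member it is an oxygen carrying a silicon with three methyl groups, joined to C4 through that oxygen. On the left-hand side of this member C4 bears two oxygens, O8 and the siloxy oxygen; on the right-hand side the siloxy oxygen alone remains on C4, at one end of the double bond.

Two reaction energies within 1.0 kcal/mol of each other are too close to call; otherwise the more negative one is named as the lower; the four reaction energies are electronic energies, computed for the gas phase; reactants and products keep the structures optimised at B3LYP-D3(BJ)/def2-SVP, at whichever level their energy is computed; one definition serves both members: right-hand side less left-hand side, taken between the reactant and the product, each at its lowest located minimum.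

The cyclopropyl member's reaction energy at M06-2X/def2-TZVP amounts to -15.6 kcal/mol, the trimethylsiloxy member's to -13.0 kcal/mol; the two differ by 2.6 kcal/mol, with the cyclopropyl member the lower.

For the reaction energy at ωB97M-V/def2-TZVP the calculation returns -17.6 kcal/mol for the cyclopropyl member and -15.1 kcal/mol for the trimethylsiloxy member: a difference of 2.5 kcal/mol, and the cyclopropyl member lies lower.

Subtracting the cyclopropyl member's reaction energy from the trimethylsiloxy member's gives the energy of a formal exchange: the trimethylsiloxy member's reaction forwards, the cyclopropyl member's backwards.

From M06-2X/def2-TZVP to ωB97M-V/def2-TZVP, -2.0 kcal/mol is the shift of the cyclopropyl member's reaction energy and -2.1 kcal/mol that of the trimethylsiloxy member's: the difference goes from +2.6 kcal/mol to +2.5 kcal/mol, a change of 0.1 kcal/mol.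

Within the class (1,459 counted pairs from 1,490 reactions), by size, reaction energies shift by 2.6 kcal/mol in the median and differences change by 0.3 kcal/mol; eight in ten differences change by no more than 0.5 kcal/mol; 1,037 pairs can be ranked at M06-2X/def2-TZVP, and at ωB97M-V/def2-TZVP the ranking is unchanged in 982, reversed in none and lost, as too close, in 55; this pair was itself counted.

On a further pair from this class, carry the difference at M06-2X/def2-TZVP over unchanged; eight times out of ten the difference at ωB97M-V/def2-TZVP lies within 0.5 kcal/mol of that; of the 1,037 ranked pairs the ranking survives in 982; one reaction energy alone shifts by 2.6 kcal/mol in the median, at least double the 0.3 kcal/mol of a difference; whether either level is right in itself, these counts do not say.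

The rule, applied to this pair, misses by 0.1 kcal/mol, within the 0.5 kcal/mol allowed; the cyclopropyl member stays the lower member, at M06-2X/def2-TZVP and at ωB97M-V/def2-TZVP.

How often such an estimate holds was counted on some computed cases of the class; for further cases it may hold less often.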